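`COc1ccc([N+:7]([BH3-:8])=[CH2:1])cc1>>COc1ccc([N:7]([BH2:8])[CH3:1])cc1`

`c1ccc(C[N+:7]([BH3-:8])=[CH2:1])cc1>>c1ccc(C[N:7]([BH2:8])[CH3:1])cc1`

Each of the two reactions drawn here, read from left to right, is a hydride shift from boron to carbon in the Lewis adduct of a borane and an imine.

What stays the same in both: a nitrogen, N7, doubly bonded to a terminal carbon, C1, and singly bonded to a boron, B8, that carries three hydrogens, one of them named H8. As drawn, N7 has a formal plus charge and B8 a formal minus charge. The bond changes are shared too: H8-C1 forms and B8-H8 breaks, so H8 ends up on C1, and C1-N7 drops to a single bond. N7 and B8 are bonded on both sides of the arrow. The one thing that differs is the third substituent on N7. That atom neither takes H8 nor gives it up; it sits next to both atoms that do, bonded directly to C1 and to B8. In the 4-methoxyphenyl member a benzene ring is attached straight to N7 through a ring carbon, with the methoxy group on the ring carbon opposite that attachment. In the benzyl member one methylene carbon stands between N7 and an unsubstituted phenyl ring. Products: neutral in both members, with no formal charges. C1 is now a methyl group on N7, B8 keeps two hydrogens, and the group on N7 is untouched.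

The geometries come from B3LYP-D3(BJ)/def2-SVP for both levels; a barrier means, for both members, the height above the reactant at its lowest located minimum; the kind of energy and the medium stay the same throughout: electronic energy, in the gas phase; a gap is called only where it is larger than 1.0 kcal/mol.

At M06-2X/def2-TZVP the calculation gives 27.5 kcal/mol for the 4-methoxyphenyl member and 29.3 kcal/mol for the benzyl member; the gap is 1.8 kcal/mol, and the lower barrier is the 4-methoxyphenyl member's.

The 4-methoxyphenyl member's barrier stands at 27.5 kcal/mol and the benzyl member's at 28.9 kcal/mol at ωB97M-V/def2-TZVP, a gap of 1.4 kcal/mol with the 4-methoxyphenyl member as the lower.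

The change from M06-2X/def2-TZVP to ωB97M-V/def2-TZVP moves the 4-methoxyphenyl member's barrier by 0.0 kcal/mol and the benzyl member's by -0.4 kcal/mol; the benzyl member's barrier less the 4-methoxyphenyl member's makes a gap of +1.8 kcal/mol before the change and of +1.4 kcal/mol after, a move of 0.4 kcal/mol.

For the 130 pairs counted in this class, which 95 reactions make up, the same change of level moves a barrier by 0.4 kcal/mol in the median and a pair's gap by 0.4 kcal/mol, sizes without sign; eight of ten gaps move by 0.7 kcal/mol or less; counted over the 78 pairs whose gap is called at M06-2X/def2-TZVP: the same order at ωB97M-V/def2-TZVP in 74, the other order in none, too close to call in 4; this pair is one of those counted.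

Where a further pair of the class comes in, the gap at ωB97M-V/def2-TZVP is usually found within 0.7 kcal/mol of the gap at M06-2X/def2-TZVP; a single barrier moves no further here than a gap: 0.4 kcal/mol in the median against 0.4 kcal/mol; none of these numbers says how accurate either level is.

This pair's gap moves by 0.4 kcal/mol, within the allowance of 0.7 kcal/mol; the pair's order holds: the 4-methoxyphenyl member has the lower barrier at M06-2X/def2-TZVP and at ωB97M-V/def2-TZVP.

How often such an estimate holds was counted on some computed cases of the class; for further cases it may hold less often.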